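The case is drawn as `CC(C)C[C:6]#[N+:9][CH-:8]/[C:5](C)=[N:4]/C>>CC(C)C[c:6]1[n:4](C)[c:5](C)[cH:8][n:9]1`. On the left, C6 carries an isobutyl group and is joined by a triple bond to N9, which bears a formal positive charge. N9 is bonded to C8, a carbon with one hydrogen and a formal negative charge. C8 is bonded to C5, which carries a methyl group and a double bond to N4, and N4 carries a methyl group of its own. The step drawn here, read from left to right, is a ring closure of a C-imidoyl nitrile ylide to an imidazole. The drawing adds one new bond: C6-N4 forms. C5-N4 drops to a single bond, C6-N9 drops from a triple to a double bond, and C8-C5 gains double-bond character. The ring of the product has five atoms as drawn. In that ring N4 is bonded to C6 and to C5, so it lies between the carbon bearing the isobutyl group and the carbon bearing the methyl group.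

How high is the barrier to this closure? The question has more than one part, even for one saddle point: from which starting point is the climb counted, and what do other levels give on the same geometries?

Energies are given in electronic energy at ωB97M-V/def2-TZVP//B3LYP-D3(BJ)/def2-SVP in the gas phase, unless something else is named, and a barrier is counted from the reactant at its lowest located minimum. On that convention the calculation finds a barrier of 1.2 kcal/mol in electronic energy above the reactant at its lowest located minimum at ωB97M-V/def2-TZVP//B3LYP-D3(BJ)/def2-SVP in the gas phase.

What of the starting point? The step has one reactant molecule, so no pair of partners enters the count. The path itself offers a starting point of its own. That count leaves the closure with a barrier of 1.2 kcal/mol in electronic energy above the minimum at the reactant end of the path at ωB97M-V/def2-TZVP//B3LYP-D3(BJ)/def2-SVP in the gas phase.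

What does each level give for the same structures? With the saddle point and the minima on both sides kept as optimised at B3LYP-D3(BJ)/def2-SVP, the barrier in electronic energy above the reactant at its lowest located minimum in the gas phase comes to 2.5 kcal/mol at B3LYP-D3(BJ)/def2-SVP, 1.9 kcal/mol at B3LYP-D3(BJ)/def2-TZVP, 1.5 kcal/mol at ωB97X-D/6-311+G(d,p), 2.3 kcal/mol at ωB97X-D/def2-SVP and 1.2 kcal/mol at ωB97M-V/def2-TZVP.

How far does each of these levels move the barrier from the level of the geometries? The comparisons can be taken one at a time. Going from B3LYP-D3(BJ)/def2-SVP to B3LYP-D3(BJ)/def2-TZVP//B3LYP-D3(BJ)/def2-SVP, in electronic energy in the gas phase, moves the barrier, counted from the reactant at its lowest located minimum, by 0.6 kcal/mol, which counts as about the same. The next comparison changes the functional as well: going from B3LYP-D3(BJ)/def2-SVP to ωB97X-D/6-311+G(d,p)//B3LYP-D3(BJ)/def2-SVP, in electronic energy in the gas phase, moves the barrier, counted from the reactant at its lowest located minimum, by 1.0 kcal/mol, which counts as about the same. The third runs the same way: going from B3LYP-D3(BJ)/def2-SVP to ωB97X-D/def2-SVP//B3LYP-D3(BJ)/def2-SVP, in electronic energy in the gas phase, moves the barrier, counted from the reactant at its lowest located minimum, by 0.2 kcal/mol, which counts as about the same.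

Where does the step lead? The closure has a reaction energy of -66.4 kcal/mol in electronic energy between the minima at the two ends of the path at ωB97M-V/def2-TZVP//B3LYP-D3(BJ)/def2-SVP in the gas phase. The same path has a reaction energy of -59.3 kcal/mol in electronic energy between the minima at the two ends of the path at B3LYP-D3(BJ)/def2-SVP in the gas phase.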